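As a bench chemist, I start with what sits on the atoms that have to react. The azide `N#Cc1ccc([N:1]=[N+:8]=[N-:6])cc1` carries a benzene ring on N1, with a cyano group para to the azide; N6 is the bare end of the chain, and N8 stands in the middle. The alkyne `CO[C:2]#[C:7]C` has a methoxy group on C2 and a methyl group on C7, and those two carbons share the triple bond. Written out, the step is `N#Cc1ccc([N:1]=[N+:8]=[N-:6])cc1.CO[C:2]#[C:7]C>>CO[c:2]1[n:6][n:8][n:1](-c2ccc(C#N)cc2)[c:7]1C`.

Two new bonds form, N1-C7 and N6-C2. They close a five-membered ring in the product `CO[c:2]1[n:6][n:8][n:1](-c2ccc(C#N)cc2)[c:7]1C`. The methoxy group ends up on the ring carbon bonded to N6, and the methyl group on the ring carbon bonded to N1, the nitrogen with the benzene ring on it. As drawn, from left to right, this step is a 1,3-dipolar cycloaddition of an azide to an alkyne.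

What I want to know is plain. How high is the barrier between the two molecules and the ring? How much energy does the whole step give up? And how much do those numbers depend on the level that somebody picked? The saddle point and the minima on both sides were optimised at B3LYP-D3(BJ)/def2-SVP. Every other level here is a single point on those structures.

Unless the sentence names something else, read every energy as electronic energy at B3LYP-D3(BJ)/def2-SVP in the gas phase and every barrier as measured from the separated molecules. On the structures as optimised, the calculation has a barrier of 15.5 kcal/mol above the separated molecules, in electronic energy at B3LYP-D3(BJ)/def2-SVP in the gas phase. The whole step stands at a -77.7 kcal/mol reaction energy between the separate, relaxed molecules of the two sides, in electronic energy at B3LYP-D3(BJ)/def2-SVP in the gas phase.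

Now swap to another level, keeping the same structures. What is the barrier worth now? The computed value is a barrier of 21.7 kcal/mol above the separated molecules, in electronic energy at ωB97X-D/6-311+G(d,p)//B3LYP-D3(BJ)/def2-SVP in the gas phase. For the whole step there is a -79.6 kcal/mol reaction energy between the separate, relaxed molecules of the two sides, in electronic energy at ωB97X-D/6-311+G(d,p)//B3LYP-D3(BJ)/def2-SVP in the gas phase. Set against B3LYP-D3(BJ)/def2-SVP, ωB97X-D/6-311+G(d,p)//B3LYP-D3(BJ)/def2-SVP raises the barrier, counted from the separated molecules, by 6.2 kcal/mol; both barriers are in electronic energy in the gas phase.

The last level swaps the basis set and leaves the structures alone. What do the barrier and the whole step come to there? The saddle point now stands at a barrier of 24.1 kcal/mol above the separated molecules, in electronic energy at ωB97X-D/def2-TZVP//B3LYP-D3(BJ)/def2-SVP in the gas phase. The whole step comes to a -77.2 kcal/mol reaction energy between the separate, relaxed molecules of the two sides, in electronic energy at ωB97X-D/def2-TZVP//B3LYP-D3(BJ)/def2-SVP in the gas phase. Set against B3LYP-D3(BJ)/def2-SVP, ωB97X-D/def2-TZVP//B3LYP-D3(BJ)/def2-SVP raises the barrier, counted from the separated molecules, by 8.6 kcal/mol; both barriers are in electronic energy in the gas phase.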